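Start with what you can read off the drawing, the groups on and next to the reacting atoms: `C[N+:9](C)([C@@H:7](CCc1ccco1)[CH3:6])[O-:8]>>c1coc(CC[CH:7]=[CH2:6])c1.C[N:9](C)[OH:8]`. The step drawn here, read from left to right, is a Cope elimination. What sits on N9? You see two methyl groups, O8 and C7, with a formal positive charge on N9 and a formal negative charge on O8: the reactant is an amine oxide. And on C7? It carries one hydrogen, the methyl carbon C6 and a two-carbon chain that ends at a furan ring, and it is a stereocentre. Which hydrogen takes part? H6, one of the three on C6. Now read the labels across the arrow. The H6-C6 bond breaks and the H6-O8 bond forms. The C7-N9 bond breaks, and C6-C7 rises to a double bond. What do you get? Two neutral molecules: `[CH2:6]=[CH:7]CCc1ccco1`, a terminal alkene with C6 as its methylene end and C7 bearing one hydrogen and the chain, and `C[N:9](C)[OH:8]`, dimethylhydroxylamine, in which O8 bears the former H6 and N9 keeps its two methyl groups. Both barriers are electronic energies in the gas phase, counted from the reactant at its lowest located minimum, on geometries from B3LYP-D3(BJ)/def2-SVP. Between M06-2X/def2-TZVP and ωB97M-V/def2-TZVP this step's barrier moves by -0.7 kcal/mol: from 27.1 kcal/mol to 26.4 kcal/mol. Computed alike, 81 steps of its class show a median move of -0.7 kcal/mol; the middle eight tenths reach from -1.0 kcal/mol to 0.0 kcal/mol: this step lies inside that span. Take the barrier at M06-2X/def2-TZVP of a next step computed alike and add the median of its class; the barrier at ωB97M-V/def2-TZVP should lie within 0.7 kcal/mol of that: among the steps counted the allowance covered eight of ten or more. Before anything is added, this step's two barriers stand 0.7 kcal/mol apart; once the median is added the distance is 0.0 kcal/mol (the sum: 26.4 kcal/mol): within the allowance. This step is itself among the 81 steps counted.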